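`COC[N+:9]([B-:3](C)(C)[CH2:6][CH:1]=[CH2:8])=[CH2:4]`

Begin with the ring of atoms in which the bonds change: you can trace six of them, C4, N9, B3, C6, C1 and C8, through the step as drawn, `COC[N+:9]([B-:3](C)(C)[CH2:6][CH:1]=[CH2:8])=[CH2:4]>>COC[N:9]([B:3](C)C)[CH2:4][CH2:8][CH:1]=[CH2:6]`. The step drawn here, read from left to right, is a transfer of the allyl group from boron to the imine carbon within the adduct of an allylborane with an imine, over a ring of six, giving an aminoborane.

What do you have on the left? You have one molecule with a formal positive charge on N9 and a formal negative charge on B3. N9 and C4 share a double bond, and C4 is a methylene end. The allyl group hangs on B3 through C6, and its double bond joins C1 to C8, with C8 as a second methylene end.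

And on the right? You have an uncharged aminoborane with a butenyl chain on N9, and you can read that chain along its length as C4, C8, C1, C6, with a double bond at its far end.

Which bond is new? C8-C4 forms, joining the two methylene ends. Which bond is gone? C6-B3 breaks, and the carbon chain parts from boron. What about the double bonds? C1-C6 rises to a double bond, C8-C1 drops to a single bond, and N9-C4 drops to a single bond.

What sits at the reacting atoms? You find a methoxymethyl group on N9 and two methyl groups on B3, while C4 and C8 carry hydrogens alone.

Throughout this class one molecule becomes another; everything here is at B3LYP-D3(BJ)/def2-SVP in the gas phase, the geometries and harmonic frequencies too; each reaction energy is the difference between the reactant and the product, each at its lowest located minimum: what the product side has, less what the reactant side has. For this step the calculation gives a reaction energy of -31.8 kcal/mol in electronic energy and of -30.4 kcal/mol with zero-point energy: its correction is +1.4 kcal/mol. Zero-point energy is what vibrations hold even at absolute zero; the number of molecules stays the same, so no free motion is traded for vibration: the correction comes from vibrations that have grown stiffer or softer. For the 14,077 computed steps of whatever class in which one molecule becomes another, the largest with 26 non-hydrogen atoms, the middle one of the corrections is 0.0 kcal/mol; four in five stay between -0.9 kcal/mol and +1.8 kcal/mol; without a class to go by, the estimate is the electronic reaction energy itself, give or take 1.8 kcal/mol. Among 42 counted steps of this class the median correction is +1.8 kcal/mol; +1.4 kcal/mol to +2.2 kcal/mol holds four in five; this step lies at the lower end of that range. On a further step of the class the estimate of the reaction energy with zero-point energy is its electronic reaction energy plus 1.8 kcal/mol, give or take 0.4 kcal/mol, as far as that range reaches from the median; such a margin covers the correction alone and says nothing of how accurate either reaction energy is. Worked on this step, the rule by the count of molecules keeps -31.8 kcal/mol; computed: -30.4 kcal/mol; 1.4 kcal/mol apart, inside the count's margin of 1.8 kcal/mol. With the class's median instead, -31.8 kcal/mol plus 1.8 kcal/mol makes -30.0 kcal/mol, 0.4 kcal/mol away from the computed -30.4 kcal/mol, inside the class's margin of 0.4 kcal/mol; of the two the class's rule lands nearer.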